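A: Here is what the forecaster could see. The reactant is `C[Se@:1](=[O:5])[CH2:2][CH2:7]C#N`, and it falls apart into `C[Se:1][OH:5]` and `N#C[CH:7]=[CH2:2]`. Selenium Se1 bears a methyl group, the oxygen O5 and the methylene carbon C2; next along the chain is C7, which bears the cyano group and the hydrogen H7.

B: And the bonds that must change?

A: H7-O5 forms, H7-C7 breaks and C2-Se1 breaks. On paper C7-C2 rises to a double bond and Se1-O5 drops to a single bond. The reacting atoms Se1, O5, H7, C7 and C2 close a ring of five atoms at the transition state.

B: How did the forecaster get from there to a barrier?

A: The forecaster reasoned that an elimination of this type should already be easy for plain alkyl chains. The cyano group on the carbon giving up the hydrogen was expected to acidify that hydrogen and to steady negative charge building there. It was also expected to conjugate with the new double bond, stabilise the product and so bring the barrier down again. The methyl group on selenium was taken as a spectator. The expected barrier therefore lay under that of an unactivated chain.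

B: And the geometry?

A: The forecaster expected the hydrogen transfer to run in front of the cleavage at selenium. On that view the new bond to oxygen should be fairly short at the saddle point, while the bond from carbon to selenium should be stretched only moderately from its starting length. Weighing an advanced hydrogen transfer against a reluctant cleavage, the forecaster called the transition state central.

B: Then the calculation. Which level?

A: Geometries and frequencies at B3LYP-D3(BJ)/def2-SVP, energies at B3LYP-D3(BJ)/def2-TZVP, all in the gas phase. The saddle point has a single imaginary frequency of 1339i cm-1, and the path runs in one stage.

B: What do the distances look like there?

A: The calculation gives H7-O5 at 1.23 Å and H7-C7 at 1.40 Å and C2-Se1 at 2.26 Å at the transition state. For reference, the path starts from a C2-Se1 distance of 2.02 Å at the reactant end of the path and an H7-C7 distance of 1.11 Å.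

B: How do the three bonds stand against each other?

A: By bond order, H7-O5 has come 51% of the way from its reactant to its product Wiberg bond order at the transition state, and H7-C7 has come 53% of the way from its reactant to its product Wiberg bond order. For the third bond, C2-Se1 has come 26% of the way from its reactant to its product Wiberg bond order. This level also gives a synchronicity of 0.80 at the transition state.

B: Does charge collect on the carbon next to the cyano group?

A: The charges show C7 carrying an IAO charge of -0.29 e at the reactant end of the path and C7 carrying an IAO charge of -0.36 e at the transition state.

B: The energy, then.

A: This level gives a barrier of 16.2 kcal/mol in electronic energy above the reactant at its lowest located minimum at B3LYP-D3(BJ)/def2-TZVP//B3LYP-D3(BJ)/def2-SVP in the gas phase, and a reaction energy of 2.9 kcal/mol in electronic energy between the separate, relaxed molecules of the two sides at B3LYP-D3(BJ)/def2-TZVP//B3LYP-D3(BJ)/def2-SVP in the gas phase.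

B: Now guess by guess. The barrier?

A: The blind forecast of 17.0 kcal/mol for the barrier in electronic energy above the reactant at its lowest located minimum at B3LYP-D3(BJ)/def2-TZVP//B3LYP-D3(BJ)/def2-SVP in the gas phase came out 0.8 kcal/mol too high, which counts as a hit.

B: The bond to oxygen?

A: The blind forecast of 1.35 Å for H7-O5 at the transition state came out 0.12 Å too long, which counts as a hit.

B: The bond to selenium?

A: The forecast of 2.15 Å for C2-Se1 came out 0.11 Å too short, which counts as a hit.

B: And the place of the saddle point on the path?

A: The blind forecast that the transition state would be central holds: this is a central transition state.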